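Which bonds between the labelled atoms have to be made and broken in `C/[N:3]=[C:7](\c1ccc(-c2ccco2)cc1)[N:9]=[N+:2]=[N-:1]>>C[n:3]1[c:7](-c2ccc(-c3ccco3)cc2)[n:9][n:2][n:1]1`?

As drawn, from left to right, this step is an azide-tetrazole ring closure.

One bond forms: N3-N1. It joins the nitrogen of the carbon-nitrogen double bond to the end atom of the azide group. N3-C7 and N9-N2 each drop to a single bond. C7-N9 rises to a double bond. Those orders are read from the new ring written with localised double bonds. N2-N1 is drawn as a double bond in the azide group. No atom leaves, and no bond between two labelled atoms is lost altogether.

What is the reactant? It holds an open chain of five labelled atoms, running N3, C7, N9, N2, N1, with the carbon-nitrogen double bond at one end and the azide group at the other. N2 carries a formal positive charge and N1 a formal negative charge. N1 is bonded to N2 alone.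

What sits at the reacting atoms? N3 bears a methyl group. C7 bears a benzene ring, and that ring carries a furan ring at its para position, attached through the furan carbon next to the oxygen. N9, N2 and N1 bear no substituent.

What is new in the product? A five-membered tetrazole ring of N3, C7, N9, N2 and N1 stands where the open chain stood, closed by N3-N1. The formal charges of N2 and N1 are gone. N3 now has N1 and C7 as ring neighbours and keeps its methyl group, and C7 keeps its aryl group.

The geometries come from B3LYP-D3(BJ)/def2-SVP; the barriers, electronic energies in the gas phase, count from the reactant at its lowest located minimum.

At B3LYP-D3(BJ)/def2-SVP this step's barrier is 12.9 kcal/mol, at ωB97M-V/def2-TZVP 13.8 kcal/mol: a move by +0.9 kcal/mol.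

Eight of ten of the 355 steps of its class computed alike show a move between -1.0 kcal/mol and +0.8 kcal/mol, with a median of -0.4 kcal/mol: this step lies over the upper end of that span.

The class's median move, -0.4 kcal/mol, is small: what counts on a next step of this class computed alike is the allowance: the barrier at B3LYP-D3(BJ)/def2-SVP with the median added came within 1.2 kcal/mol of the barrier at ωB97M-V/def2-TZVP in eight of ten or more of these steps.

For this step the sum did not come within the allowance: 12.5 kcal/mol, 1.3 kcal/mol from its barrier at ωB97M-V/def2-TZVP.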